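Read off the drawing, the reaction `CS(=O)(=O)[C:3]([CH:1]=[CH2:7])=[CH2:5].FC(F)[CH:9]=[O:4]>>CS(=O)(=O)[C:3]1=[CH:1][CH2:7][C@H:9](C(F)F)[O:4][CH2:5]1` puts a methylsulfonyl group on C3 of the diene and a difluoromethyl group on C9, the carbonyl carbon of the aldehyde. The second member, `FC(F)(F)[C:3]([CH:1]=[CH2:7])=[CH2:5].FC(F)[CH:9]=[O:4]>>FC(F)[C@@H:9]1[CH2:7][CH:1]=[C:3](C(F)(F)F)[CH2:5][O:4]1`, carries a trifluoromethyl group on C3 and is otherwise the same. C3 itself takes up no new partner, but it is joined to C5, an atom that bonds to O4. At the other end of the diene, C7 is joined to C1 and bonds to C9. Two bonds form, C7-C9 and C5-O4, and the product is a ring of six atoms. C1-C3 rises to a double bond. C7-C1 drops to a single bond, C3-C5 drops to a single bond, and C9-O4 drops to a single bond. The group that varies therefore stands next to a reacting end of the diene.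

The forecaster expected both groups to pull electron density from C3 and to destabilize positive charge building over C1, C3 and C5. The methylsulfonyl group was thought to deactivate the diene more strongly. The forecaster reasoned that its sulfonyl oxygens should offer an attractive contact to the acidic hydrogen of the difluoromethyl group, and that the larger group should add dispersion with the aldehyde. The trifluoromethyl group was thought to offer only repulsive fluorine contacts. The forecaster concluded that the attractive contacts would outweigh the deactivation and would give the methylsulfonyl member the lower barrier, and it judged the size of that gap as well.

The setting, unless another is named: electronic energy, ωB97M-V/def2-TZVP//B3LYP-D3(BJ)/def2-SVP, the gas phase, with a barrier measured from the separated molecules. As to the ordering of the two members, the blind forecast that the methylsulfonyl member would have the lower barrier holds: the barrier in electronic energy above the separated molecules at ωB97M-V/def2-TZVP//B3LYP-D3(BJ)/def2-SVP in the gas phase for the methylsulfonyl member, 15.8 kcal/mol, is lower than that for the trifluoromethyl member, 18.4 kcal/mol. The blind forecast of 1.5 kcal/mol for the gap by which the methylsulfonyl member would lie below the other, both barriers taken in electronic energy above the separated molecules at ωB97M-V/def2-TZVP//B3LYP-D3(BJ)/def2-SVP in the gas phase, came out 1.1 kcal/mol too small, which counts as a hit. Read as one change at C3, the barrier in electronic energy above the separated molecules at ωB97M-V/def2-TZVP//B3LYP-D3(BJ)/def2-SVP in the gas phase of the trifluoromethyl member lies 2.6 kcal/mol above that of the methylsulfonyl member.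

The next place to look is the transition state of each member. The calculation has an endo transition state in each. The bonds to inspect there are C5-O4, beside the group that varies, and C7-C9, at the other end of the diene. Bond orders are Wiberg bond orders in the IAO basis, at B3LYP-D3(BJ)/def2-SVP. Computed side by side, the two members are about the same in the C7-C9 distance, the C5-O4 distance, the mean share of their change in bond order that the two forming bonds have made and the synchronicity, all at the transition state. Along the path, the transition state is early in both members.

The step ends at the products `CS(=O)(=O)C1=CC[C@H](C(F)F)OC1` and `FC(F)[C@@H]1CC=C(C(F)(F)F)CO1`. For these two ends of the path, the reaction energy in electronic energy between the separate, relaxed molecules of the two sides at ωB97M-V/def2-TZVP//B3LYP-D3(BJ)/def2-SVP in the gas phase for the methylsulfonyl member, -35.3 kcal/mol, and that for the trifluoromethyl member, -35.8 kcal/mol, are about the same. For the level that supplied the geometries, the barrier in electronic energy above the separated molecules at B3LYP-D3(BJ)/def2-SVP in the gas phase for the methylsulfonyl member, 8.9 kcal/mol, is lower than that for the trifluoromethyl member, 11.9 kcal/mol.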